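Take only what the drawing shows. In `Fc1ccc([C:5]#[N+:3][CH2-:8])cc1`, C5 carries a fluorophenyl ring, with the fluorine on the ring position opposite C5, and it is drawn with a triple bond to N3. N3 bears the formal plus charge and holds C8, a methylene end with the formal minus charge. C5 has no hydrogen; C8 has two. In `N#CC[CH:6]=[CH2:7]`, C6 and C7 share the double bond. C6 has one hydrogen and a cyanomethyl group, so the cyano group stands one methylene away from C6, and C7 is a terminal methylene.

The drawn product is `N#CC[C@@H:6]1[C:5](c2ccc(F)cc2)=[N:3][CH2:8][CH2:7]1`. Its ring has five atoms. Read against the two partners, C5-C6 and C8-C7 are the new bonds, and C6-C7 drops to a single bond. In the product, C5 holds the fluorophenyl ring and a double bond to N3, the cyanomethyl group stays on C6, and neither N3 nor C8 carries a formal charge.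

The step drawn here, read from left to right, is a 1,3-dipolar cycloaddition of a nitrile ylide to an alkene.

A drawing shows connections and gives no energy, no distance and no place on a path. For those the calculation has to speak, and its terms come plainly at the outset. Throughout, energies are given in electronic energy at B3LYP-D3(BJ)/def2-SVP in the gas phase and a barrier is counted from the complex of the two partners, unless something else is named. Likewise, charges are IAO charges and bond orders are Wiberg bond orders in the IAO basis.

Now to the atoms that must meet. How far apart do C5 and C6 stand, and C8 and C7, near the start of the stretch? At 3% of the stretch of the path in which the bonds change, the electronic energy at B3LYP-D3(BJ)/def2-SVP in the gas phase is 3.7 kcal/mol above the complex of the two partners, with C5-C6 at 2.77 Å (bond order 0.06), C8-C7 at 3.00 Å (0.05).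

Where does the transition state lie? The transition state lies at 41% of the stretch of the path in which the bonds change.

How far have the bond changes come at that point? Judged by how far the bond changes have come at the transition state, 25% on average (under 40% early, over 60% late), the transition state is early; the per cent of the stretch says where it lies on the way, which is another measure.

And how high is the barrier? The calculation finds a barrier of 7.7 kcal/mol in electronic energy above the complex of the two partners at B3LYP-D3(BJ)/def2-SVP in the gas phase. Beside it stands a barrier of 9.5 kcal/mol in electronic energy above the complex of the two partners at ωB97M-V/def2-TZVP//B3LYP-D3(BJ)/def2-SVP in the gas phase.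

The path has a single stage.

What lengths and bond orders do C5-C6 and C8-C7 show near the close of the stretch? At 97% of the stretch of the path in which the bonds change, the electronic energy at B3LYP-D3(BJ)/def2-SVP in the gas phase is 46.0 kcal/mol below the complex of the two partners, with C5-C6 at 1.80 Å (bond order 0.88), C8-C7 at 1.61 Å (0.96). The point at 97% of that stretch is not the path's end: its energy stands 19.2 kcal/mol above the minimum at the product end of the path. The calculation gives a -65.2 kcal/mol reaction energy in electronic energy between the minima at the two ends of the path at B3LYP-D3(BJ)/def2-SVP in the gas phase.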